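Looking at `COCC[S:4]C.C[CH2:1][Br:3]>>COCC[S@+:4](C)[CH2:1]C.[Br-:3]`, the forecaster thought of sulfur attacking the methylene carbon from the side opposite the bromine.

What do the structures themselves show? The step drawn here, read from left to right, is a bimolecular alkylation of a sulfide by an alkyl halide to a sulfonium salt. Partner A is `COCC[S:4]C`, which bears S4, and partner B is `C[CH2:1][Br:3]`, which bears C1 and Br3. S4 carries a methyl group and a methoxyethyl chain, and C1 carries a methyl group and the bromine. S4-C1 forms and C1-Br3 breaks. The sulfur of the product bears three carbon groups: the methyl group, the methoxyethyl chain and the new ethyl group. The bromine ends up as bromide.

What lengths should the two changing bonds have at the transition state? The forecaster pictured both partial bonds stretched beyond their equilibrium lengths. The forecaster mistook sulfur for the larger atom, though it is smaller than bromine, and so reasoned that S4-C1 should be a little longer than C1-Br3.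

Where on the path should the transition state lie? The forecaster judged bond making and bond breaking to be comparably advanced. The forecaster assumed that solvation of the ions should stabilise the product side. The forecaster concluded that the transition state should be central.

How high should the barrier be? Neutral partners would give a sulfonium cation and a bromide anion, so the forecaster expected the polar medium to help the transition state. Free energy would also have to pay for bringing two molecules into one complex. The forecaster judged sulfur a soft, polarisable partner for the carbon-bromine bond. The forecaster thought the ether oxygen too remote to take part directly. C1 should gain no stabilisation of positive charge beyond what a primary centre would offer. The forecaster inferred one figure for the barrier from these points.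

Now the calculation: what kind of point separates the two sides? The saddle point has a single imaginary frequency of 365i cm-1, and along the path the bonds change in one stage. Of the stretching of the two forming and breaking bonds in the imaginary mode, S4-C1 makes up 55%, and of the stretching of the two forming and breaking bonds in the imaginary mode, C1-Br3 makes up 45%.

How long are the two bonds at that point? The carbon-bromine bond enters the step with C1-Br3 at 2.00 Å at the reactant end of the path. The optimised saddle point has C1-Br3 at 2.58 Å at the transition state, and the forecast of 2.45 Å for C1-Br3 came out 0.13 Å too short, which counts as a hit. The sulfur-carbon bond reaches S4-C1 at 1.83 Å at the product end of the path. The same saddle point has S4-C1 at 2.53 Å at the transition state, and the forecast of 2.50 Å for S4-C1 came out 0.03 Å too short, which counts as a hit.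

How far have the bonds come in electronic terms? The bond orders are of Wiberg's kind, in the IAO basis and the charges are IAO charges, at B3LYP-D3(BJ)/ma-def2-SVP (with p functions on hydrogen). The saddle point carries S4-C1 with a bond order of 0.37 at the transition state and C1-Br3 with a bond order of 0.42. S4-C1 stands at 39% of its change in bond order, and C1-Br3 stands at 56% of its change in bond order. On average the two forming and breaking bonds stand at 48% of their change in bond order. The blind forecast that the transition state would be central holds: the transition state is central.

How much charge has moved between the partners? Partner A has given up 0.31 e of charge at the transition state, and partner B has taken up 0.31 e of charge at the transition state. The bromine carries -0.15 e on Br3 at the reactant end of the path and then -0.66 e on Br3 at the transition state. The sulfur carries 0.02 e on S4 at the reactant end of the path and then 0.24 e on S4 at the transition state.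

That leaves the energy of the step. What follows is free energy (low modes after Grimme, 1 atm) at ωB97X-D/def2-TZVP on geometries from B3LYP-D3(BJ)/ma-def2-SVP (with p functions on hydrogen) in a conductor-like polarizable continuum model of acetonitrile wherever nothing else is named, with each barrier counted from the separated molecules; the geometries were optimised in that medium too. The balance between the two sides is a -2.8 kcal/mol reaction energy in free energy (low modes after Grimme, 1 atm) between the separate, relaxed molecules of the two sides at ωB97X-D/def2-TZVP//B3LYP-D3(BJ)/ma-def2-SVP (with p functions on hydrogen) in a conductor-like polarizable continuum model of acetonitrile. The surroundings come next. Going from the gas phase to a conductor-like polarizable continuum model of acetonitrile at B3LYP-D3(BJ)/ma-def2-SVP (with p functions on hydrogen), both on the geometries optimised in a conductor-like polarizable continuum model of acetonitrile, in electronic energy, lowers the barrier, counted from the separated molecules, by 7.3 kcal/mol. Then comes the climb itself, at each of the levels used. The barrier in free energy (low modes after Grimme, 1 atm) above the separated molecules in a conductor-like polarizable continuum model of acetonitrile, always with the saddle point and the minima on both sides as optimised at B3LYP-D3(BJ)/ma-def2-SVP (with p functions on hydrogen), comes to 23.7 kcal/mol at B3LYP-D3(BJ)/ma-def2-SVP (with p functions on hydrogen), 23.9 kcal/mol at B3LYP-D3(BJ)/def2-TZVP, 29.8 kcal/mol at M06-2X/def2-TZVP, 29.8 kcal/mol at ωB97M-V/def2-TZVP and 30.4 kcal/mol at ωB97X-D/def2-TZVP. The blind forecast of 23.0 kcal/mol for the barrier in free energy (low modes after Grimme, 1 atm) above the separated molecules at ωB97X-D/def2-TZVP//B3LYP-D3(BJ)/ma-def2-SVP (with p functions on hydrogen) in a conductor-like polarizable continuum model of acetonitrile came out 7.4 kcal/mol too low.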